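I start with the bonds, and I read them off the drawn reaction: `CCOc1ccc(/[C:1]([N:7]=[N+:6]=[N-:8])=[N:5]\C)cc1>>CCOc1ccc(-[c:1]2[n:7][n:6][n:8][n:5]2C)cc1`. N5-N8 has to form. It joins the terminal nitrogen of the azide group to the nitrogen that carries the methyl group. Nothing breaks as drawn. N5-C1 and N6-N7 drop to single bonds, and C1-N7 rises to a double bond. The product carries a ring of five atoms, one carbon and four nitrogens, and the ethoxyphenyl group stays on its carbon.

As drawn, from left to right, this step is an azide-tetrazole ring closure.

That settles the structures. Now the geometry. The saddle point and the minima on both sides were optimised at B3LYP-D3(BJ)/def2-SVP, and I keep those structures throughout. Every other level is a single point on them. So I have three questions. How high is the saddle point above the reactant at the geometry's own level? What does each other level give? How far does each one differ from the geometry's own level?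

I fix the convention now. The level is B3LYP-D3(BJ)/def2-SVP in the gas phase and the energies are given in electronic energy, unless something else is named; a barrier is counted from the reactant at its lowest located minimum.

The geometry's own level gives a barrier of 12.8 kcal/mol in electronic energy above the reactant at its lowest located minimum at B3LYP-D3(BJ)/def2-SVP in the gas phase. I change the basis set and reach a barrier of 13.6 kcal/mol in electronic energy above the reactant at its lowest located minimum at B3LYP-D3(BJ)/def2-TZVP//B3LYP-D3(BJ)/def2-SVP in the gas phase. A second functional gives a barrier of 14.5 kcal/mol in electronic energy above the reactant at its lowest located minimum at M06-2X/6-31G(d)//B3LYP-D3(BJ)/def2-SVP in the gas phase. A third functional comes with two basis sets. Its first result is a barrier of 14.0 kcal/mol in electronic energy above the reactant at its lowest located minimum at ωB97X-D/6-311+G(d,p)//B3LYP-D3(BJ)/def2-SVP in the gas phase. Its second is a barrier of 15.0 kcal/mol in electronic energy above the reactant at its lowest located minimum at ωB97X-D/def2-TZVP//B3LYP-D3(BJ)/def2-SVP in the gas phase. The fourth functional gives a barrier of 13.7 kcal/mol in electronic energy above the reactant at its lowest located minimum at ωB97M-V/def2-TZVP//B3LYP-D3(BJ)/def2-SVP in the gas phase.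

Now the two ends of the step, product against reactant. I take the levels in the same order. The calculation has a -18.3 kcal/mol reaction energy in electronic energy between the separate, relaxed molecules of the two sides at B3LYP-D3(BJ)/def2-SVP in the gas phase, and then a -16.8 kcal/mol reaction energy in electronic energy between the separate, relaxed molecules of the two sides at B3LYP-D3(BJ)/def2-TZVP//B3LYP-D3(BJ)/def2-SVP in the gas phase. The second functional gives a -24.8 kcal/mol reaction energy in electronic energy between the separate, relaxed molecules of the two sides at M06-2X/6-31G(d)//B3LYP-D3(BJ)/def2-SVP in the gas phase. The third functional has a -23.0 kcal/mol reaction energy in electronic energy between the separate, relaxed molecules of the two sides at ωB97X-D/6-311+G(d,p)//B3LYP-D3(BJ)/def2-SVP in the gas phase, and then a -22.3 kcal/mol reaction energy in electronic energy between the separate, relaxed molecules of the two sides at ωB97X-D/def2-TZVP//B3LYP-D3(BJ)/def2-SVP in the gas phase. The fourth functional gives a -23.6 kcal/mol reaction energy in electronic energy between the separate, relaxed molecules of the two sides at ωB97M-V/def2-TZVP//B3LYP-D3(BJ)/def2-SVP in the gas phase.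

That leaves the third question, and I return to the barrier. I hold each level against the geometry's own level, one at a time. I begin with the change of basis set alone. Going from B3LYP-D3(BJ)/def2-SVP to B3LYP-D3(BJ)/def2-TZVP//B3LYP-D3(BJ)/def2-SVP, in electronic energy in the gas phase, moves the barrier, counted from the reactant at its lowest located minimum, by 0.8 kcal/mol, which counts as about the same. I move to the second functional. Going from B3LYP-D3(BJ)/def2-SVP to M06-2X/6-31G(d)//B3LYP-D3(BJ)/def2-SVP, in electronic energy in the gas phase, raises the barrier, counted from the reactant at its lowest located minimum, by 1.7 kcal/mol. The third functional has two entries. Going from B3LYP-D3(BJ)/def2-SVP to ωB97X-D/6-311+G(d,p)//B3LYP-D3(BJ)/def2-SVP, in electronic energy in the gas phase, raises the barrier, counted from the reactant at its lowest located minimum, by 1.2 kcal/mol. Then its other basis set. Going from B3LYP-D3(BJ)/def2-SVP to ωB97X-D/def2-TZVP//B3LYP-D3(BJ)/def2-SVP, in electronic energy in the gas phase, raises the barrier, counted from the reactant at its lowest located minimum, by 2.2 kcal/mol. One level remains, the fourth functional. Going from B3LYP-D3(BJ)/def2-SVP to ωB97M-V/def2-TZVP//B3LYP-D3(BJ)/def2-SVP, in electronic energy in the gas phase, moves the barrier, counted from the reactant at its lowest located minimum, by 0.9 kcal/mol, which counts as about the same.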